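What exactly is the barrier of this step, when one saddle point can be quoted as several different numbers?

Good question, and we should begin with the drawn step itself: `CO[C@@H:2]1[CH:5]=[C:8](C(C)C)[C:1]1=O>>CO/[CH:2]=[CH:5]\[C:8](C(C)C)=[C:1]=O`. The reactant is a ring of four carbons. In that ring, C1 is the carbonyl carbon, C2 next to it carries the methoxy group and a hydrogen, C5 carries a hydrogen, and C8 carries the isopropyl group. Reading across the arrow, C1-C2 breaks, C5-C2 rises to a double bond, C8-C5 drops to a single bond and C1-C8 rises to a double bond. C1 keeps its oxygen, so a ketene stands at that end of the chain.

As drawn, from left to right, this step is an electrocyclic ring opening of a cyclobutenone to a vinylketene.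

Before any numbers, let us follow a forecaster who saw the structures alone. The forecaster reasoned that the methoxy group on C2 should prefer to rotate outward during the opening. The forecaster inferred that the group rotated inward on the way to this product. The forecaster argued that this sense of rotation would push the oxygen lone pair toward the breaking bond. The forecaster concluded that the inward turn would raise the barrier. On the reaction energy, the forecaster reasoned that opening the ring would be offset by forming the cumulated ketene. The forecaster judged that the inward oxygen would add a dipolar penalty. It expected a slightly endothermic step overall.

Now we need one convention for the energies: unless something else is named, an energy here is an electronic energy at ωB97M-V/def2-TZVP on geometries from B3LYP-D3(BJ)/def2-SVP in the gas phase, and a barrier is counted from the reactant at its lowest located minimum.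

The ring opening carries a barrier of 39.2 kcal/mol in electronic energy above the reactant at its lowest located minimum at ωB97M-V/def2-TZVP//B3LYP-D3(BJ)/def2-SVP in the gas phase.

The blind forecast of 35.0 kcal/mol for the barrier in electronic energy above the reactant at its lowest located minimum at ωB97M-V/def2-TZVP//B3LYP-D3(BJ)/def2-SVP in the gas phase came out 4.2 kcal/mol too low.

That answers your question for one choice of method, so now keep every geometry and change the method alone.

On the geometries optimised at B3LYP-D3(BJ)/def2-SVP, the saddle point's and those of the minima on both sides, the barrier in electronic energy above the reactant at its lowest located minimum in the gas phase comes to 34.0 kcal/mol at B3LYP-D3(BJ)/def2-SVP, 36.2 kcal/mol at B3LYP/6-31G(d), 33.6 kcal/mol at B3LYP-D3(BJ)/def2-TZVP, 38.2 kcal/mol at M06-2X/6-311+G(d,p) and 39.2 kcal/mol at ωB97M-V/def2-TZVP.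

Each of these can also be read against the level that supplied the geometries. Beginning with the first comparison, set against B3LYP-D3(BJ)/def2-SVP, B3LYP/6-31G(d)//B3LYP-D3(BJ)/def2-SVP raises the barrier, counted from the reactant at its lowest located minimum, by 2.1 kcal/mol, both in electronic energy in the gas phase. Next comes the second comparison: set against B3LYP-D3(BJ)/def2-SVP, B3LYP-D3(BJ)/def2-TZVP//B3LYP-D3(BJ)/def2-SVP moves the barrier, counted from the reactant at its lowest located minimum, by 0.4 kcal/mol, which counts as about the same, both in electronic energy in the gas phase. Staying with that reference, set against B3LYP-D3(BJ)/def2-SVP, M06-2X/6-311+G(d,p)//B3LYP-D3(BJ)/def2-SVP raises the barrier, counted from the reactant at its lowest located minimum, by 4.1 kcal/mol, both in electronic energy in the gas phase.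

Solvent comes last, with four continuum settings to go through. For the first of them, going from the gas phase to a conductor-like polarizable continuum model of acetonitrile at B3LYP-D3(BJ)/def2-SVP, in electronic energy, moves the barrier, counted from the reactant at its lowest located minimum, by 0.3 kcal/mol, which counts as about the same. For the second, going from the gas phase to the SMD (solvation model based on density) continuum model of acetonitrile at B3LYP-D3(BJ)/def2-SVP, in electronic energy, moves the barrier, counted from the reactant at its lowest located minimum, by 0.7 kcal/mol, which counts as about the same. For the third, going from the gas phase to a conductor-like polarizable continuum model of toluene at B3LYP-D3(BJ)/def2-SVP, in electronic energy, moves the barrier, counted from the reactant at its lowest located minimum, by 0.2 kcal/mol, which counts as about the same. And for the fourth, going from the gas phase to the SMD (solvation model based on density) continuum model of toluene at B3LYP-D3(BJ)/def2-SVP, in electronic energy, moves the barrier, counted from the reactant at its lowest located minimum, by 0.8 kcal/mol, which counts as about the same.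

Where, then, does the step lead?

The step has a reaction energy of 2.6 kcal/mol in electronic energy between the minima at the two ends of the path at ωB97M-V/def2-TZVP//B3LYP-D3(BJ)/def2-SVP in the gas phase.

It also has a reaction energy of -0.8 kcal/mol in electronic energy between the minima at the two ends of the path at B3LYP-D3(BJ)/def2-SVP in the gas phase.

The opening shows a reaction energy of -0.8 kcal/mol in electronic energy between the separate, relaxed molecules of the two sides at ωB97M-V/def2-TZVP//B3LYP-D3(BJ)/def2-SVP in the gas phase.

The blind forecast of 2.0 kcal/mol for the reaction energy in electronic energy between the separate, relaxed molecules of the two sides at ωB97M-V/def2-TZVP//B3LYP-D3(BJ)/def2-SVP in the gas phase came out 2.8 kcal/mol too high.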